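Question: how high is the barrier of the cycloaddition `C/[N+:2]([O-:8])=[CH:5]/C1CC1.N#CC[CH:9]=[CH2:1]>>C[N:2]1[O:8][C@@H:9](CC#N)[CH2:1][C@H:5]1C1CC1`, and what does that figure depend on?

Start from the drawn structures. In `C/[N+:2]([O-:8])=[CH:5]/C1CC1` the carbon C5 carries a cyclopropyl group, N2 carries a methyl group and a formal positive charge, and O8 carries the formal negative charge. In `N#CC[CH:9]=[CH2:1]` C1 is a terminal methylene end, while C9 bears a cyanomethyl group, so a saturated carbon separates the cyano group from the double bond. C5-C1 forms and O8-C9 forms, which closes a five-membered ring in `C[N:2]1[O:8][C@@H:9](CC#N)[CH2:1][C@H:5]1C1CC1`. C5-N2 drops to a single bond, and C1-C9 drops to a single bond. The transition state has the exo shape.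

The forecaster reasoned that the cyano group, being unconjugated with the alkene, would add only slight inductive pull. It thought that the cyclopropyl group would release some electron density and push the barrier up a little. A barrier typical of unactivated partners was therefore expected. For the reaction energy, the forecaster argued that trading two pi systems for two sigma bonds in an unstrained ring should release a good deal of energy.

A convention is needed now: what follows is electronic energy at ωB97M-V/def2-TZVP on geometries from B3LYP-D3(BJ)/def2-SVP in the gas phase wherever nothing else is named, with each barrier counted from the separated molecules. The saddle point then lies at a barrier of 9.8 kcal/mol in electronic energy above the separated molecules at ωB97M-V/def2-TZVP//B3LYP-D3(BJ)/def2-SVP in the gas phase. The blind forecast of 16.0 kcal/mol for the barrier in electronic energy above the separated molecules at ωB97M-V/def2-TZVP//B3LYP-D3(BJ)/def2-SVP in the gas phase came out 6.2 kcal/mol too high. The product side shows a reaction energy in electronic energy between the separate, relaxed molecules of the two sides at ωB97M-V/def2-TZVP//B3LYP-D3(BJ)/def2-SVP in the gas phase that comes to -37.2 kcal/mol. On this second quantity, the blind forecast of -30.0 kcal/mol for the reaction energy in electronic energy between the separate, relaxed molecules of the two sides at ωB97M-V/def2-TZVP//B3LYP-D3(BJ)/def2-SVP in the gas phase came out 7.2 kcal/mol too high.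

Next, the level of theory: keeping the structures of the saddle point and of the minima on both sides as B3LYP-D3(BJ)/def2-SVP gave them, the barrier in electronic energy above the separated molecules in the gas phase is 4.6 kcal/mol at B3LYP-D3(BJ)/def2-SVP, 14.3 kcal/mol at B3LYP/6-31G(d), 5.6 kcal/mol at M06-2X/6-31G(d), 8.4 kcal/mol at PBE0-D3(BJ)/def2-TZVP and 9.8 kcal/mol at ωB97M-V/def2-TZVP. Against the geometry's own level, going from B3LYP-D3(BJ)/def2-SVP to B3LYP/6-31G(d)//B3LYP-D3(BJ)/def2-SVP, in electronic energy in the gas phase, raises the barrier, counted from the separated molecules, by 9.7 kcal/mol. Likewise, going from B3LYP-D3(BJ)/def2-SVP to M06-2X/6-31G(d)//B3LYP-D3(BJ)/def2-SVP, in electronic energy in the gas phase, moves the barrier, counted from the separated molecules, by 1.0 kcal/mol, which counts as about the same. In the third case, going from B3LYP-D3(BJ)/def2-SVP to PBE0-D3(BJ)/def2-TZVP//B3LYP-D3(BJ)/def2-SVP, in electronic energy in the gas phase, raises the barrier, counted from the separated molecules, by 3.8 kcal/mol.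

Finally the medium. For acetonitrile, going from the gas phase to a conductor-like polarizable continuum model of acetonitrile at B3LYP-D3(BJ)/def2-SVP, in electronic energy, raises the barrier, counted from the separated molecules, by 5.2 kcal/mol, and going from the gas phase to the SMD (solvation model based on density) continuum model of acetonitrile at B3LYP-D3(BJ)/def2-SVP, in electronic energy, raises the barrier, counted from the separated molecules, by 4.7 kcal/mol. For toluene, going from the gas phase to a conductor-like polarizable continuum model of toluene at B3LYP-D3(BJ)/def2-SVP, in electronic energy, raises the barrier, counted from the separated molecules, by 2.8 kcal/mol, and going from the gas phase to the SMD (solvation model based on density) continuum model of toluene at B3LYP-D3(BJ)/def2-SVP, in electronic energy, raises the barrier, counted from the separated molecules, by 3.0 kcal/mol.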